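`[H]/[N:2]=[CH:8]/N.O[CH2:3][CH3:9]`

I start with the ring. Six atoms carry everything that happens here: C8, H3, C3, C9, H9 and N2. I trace it once round to be sure. C8 is bonded to N2. C3 is bonded to C9. H3 sits between C3 and C8, and H9 sits between C9 and N2. The ring closes across the two molecules.

Now the molecules. One partner is `[H]/[N:2]=[CH:8]/N`, with a double bond drawn from N2 to C8 and an amino group on C8. The other partner is `O[CH2:3][CH3:9]`, with the hydroxyl group on C3 and a methyl end at C9. The products are `O[CH:3]=[CH2:9]` and `N[CH2:8][NH2:2]`.

I list the changes. C8-H3 forms. N2-H9 forms. H3-C3 breaks. H9-C9 breaks. C3-C9 rises to a double bond. C8-N2 drops to a single bond. So two hydrogens leave one molecule and arrive on the other.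

My questions are these. Where on the path does the transition state lie? Do the two hydrogens travel in one stage? How far has each of the four bonds to hydrogen come at the top? How high is the top?

I fix the conventions. For the bonds, by bond order is meant the Wiberg bond order in the IAO basis, by charge the IAO charge. For the energies, unless something else is named, an energy here is an electronic energy at B3LYP-D3(BJ)/def2-SVP in the gas phase, and a barrier is counted from the complex of the two partners.

On the course of the path, the calculation gives that the path runs in one stage. As for the top, the transition state lies at 54% of the stretch of the path in which the bonds change. I also note that judged by how far the bond changes have come, the transition state is central.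

I walk in from the reactant end and stop close to the top. What I want to see there is where H3 stands between C3 and C8, and where H9 stands between C9 and N2. The calculation gives that at 51% of the stretch of the path in which the bonds change the electronic energy at B3LYP-D3(BJ)/def2-SVP in the gas phase is 54.3 kcal/mol above the complex of the two partners, with C8-H3 at 1.31 Å (bond order 0.53), N2-H9 at 1.43 Å (0.35), H3-C3 at 1.47 Å (0.40), H9-C9 at 1.28 Å (0.58).

That leaves the comparison between the two transfers. The calculation settles one pair: at the transition state, C8-H3 is further along than H9-C9.

Now I go past the top, toward the products. I look at the same four bonds again and ask which partner holds each hydrogen there. By the calculation, at 74% of the stretch of the path in which the bonds change the electronic energy at B3LYP-D3(BJ)/def2-SVP in the gas phase is 38.9 kcal/mol above the complex of the two partners, with C8-H3 at 1.12 Å (bond order 0.82), N2-H9 at 1.06 Å (0.77), H3-C3 at 1.71 Å (0.11), H9-C9 at 1.67 Å (0.14).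

The height is still open. The climb along this path comes out as a barrier of 54.5 kcal/mol in electronic energy above the complex of the two partners at B3LYP-D3(BJ)/def2-SVP in the gas phase. On the same geometries, the second calculation gives a barrier of 62.1 kcal/mol in electronic energy above the complex of the two partners at ωB97M-V/def2-TZVP//B3LYP-D3(BJ)/def2-SVP in the gas phase.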